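In `C[N+:7]([C-:5](C1OCCO1)[CH:1]=[CH2:2])=[CH2:3]>>C[N:7]1[C:5](C2OCCO2)=[CH:1][CH2:2][CH2:3]1`, a methyl group sits on N7 and a dioxolane group on C5, and the bonds that change touch neither group. N7 carries the formal positive charge and three carbon substituents: that methyl group, the methylene carbon C3, joined to it by a double bond, and C5, joined to it by a single bond. C5 carries the formal negative charge; besides N7 and the dioxolane group it bears C1, and it has no hydrogen. C1 is the inner carbon of a vinyl group, with one hydrogen, and C2 is the methylene end of that group. The dioxolane group is a five-membered ring of three carbons and two oxygens, attached through the carbon that stands between the two oxygens. The reactant is an open chain running C3, N7, C5, C1, C2, with a methylene carbon at each terminus and two hydrogens on each of them.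

As drawn, from left to right, this step is a 1,5-electrocyclisation of a C-vinyl azomethine ylide.

The two methylene termini are the atoms that meet. C3-C2 forms as the one new bond, and it closes the chain into a ring. N7-C3 drops to a single bond, C1-C2 drops to a single bond, and C5-C1 rises to a double bond, all in the same step. The product `C[N:7]1[CH2:3][CH2:2][CH:1]=[C:5]1C1OCCO1` carries no formal charge. It contains a five-membered ring of one nitrogen and four carbons. Going round that ring from the nitrogen, the atoms are N7, C5, C1, C2 and C3. N7 keeps its methyl group and is now a ring nitrogen bonded to C5, one carbon of the ring's double bond. C5 keeps the dioxolane group, which now stands on that double bond. C1, the other carbon of the double bond, retains its one hydrogen, and C2 and C3 are neighbouring methylene carbons of the ring, each with two hydrogens.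

How far a bond has come means the share that it has made of its change in Wiberg bond order between the path's two ends; energies are electronic, at B3LYP-D3(BJ)/def2-SVP, in the gas phase, counted from the minimum at the reactant end of the path. The step has a barrier of 9.4 kcal/mol and a reaction energy of -39.9 kcal/mol. At the saddle point C3-C2 measures 2.44 Å (bond order 0.45). 33%: so far the forming bond has come at the saddle point; over 95 steps of the class, computed alike, the median is 31%, and the middle eight tenths run from 30% to 33%: this step lies at the upper edge of that span, within a point of its end. These steps split at their median reaction energy, -40.9 kcal/mol: the more downhill half has its saddle points at a median of 31%, the other half at 32%: within a point of each other: in this class the two halves do not part; this step is of the less downhill half. Beside two other classes computed alike, from the most downhill on, each with its median reaction energy and the median of how far the bonds have come at its saddle points: this step's class, 95 steps: -40.9 kcal/mol, 31%; a [2+2] cycloaddition of two ketenes to a 4-alkylidene beta-lactone (the diketene type), 251 steps: -30.7 kcal/mol, 33%; a 1,3-dipolar cycloaddition of a diazo compound to a nitrile, 53 steps: -10.0 kcal/mol, 33%. On a next step of this step's class allow for 2 points to either side of the class's median: eight of ten or more of its steps lie within that.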